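Bonds to sort out in `C[CH:4]=[C:3]=O.COc1ccccc1[CH:7]=[O:5]>>COc1ccccc1[C@@H:7]1[C@H:4](C)[C:3](=O)[O:5]1`: C4-C7 forms, C3-O5 forms, C4-C3 drops to a single bond, and C7-O5 drops to a single bond. Nothing is marked as breaking outright.

As drawn, from left to right, this step is a [2+2] cycloaddition of a ketene with a carbonyl compound to a beta-lactone.

The ketene is `C[CH:4]=[C:3]=O`. C3 is its central carbon, double-bonded to C4 on one side and to an unlabelled oxygen on the other. C4 carries one hydrogen and one methyl group. The other molecule is `COc1ccccc1[CH:7]=[O:5]`, an aldehyde on a benzene ring. C7 is the aldehyde carbon, with one hydrogen, the ring, and a double bond to O5. The methoxy group stands ortho to C7 on that ring, and none of its bonds changes as drawn.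

Each molecule brings one double bond to the step: C4-C3 from the ketene, C7-O5 from the aldehyde. The new links cross between the two molecules, one carbon to carbon and one carbon to oxygen: C4 pairs with C7, and C3 pairs with O5. Bookkeeping for the reacting atoms: C3 starts with two double bonds and ends with one, while C4, C7 and O5 each start with one and end with none. The double bond from C3 to the unlabelled oxygen stays as drawn. No atom leaves, so every atom of both molecules is still there in the product.

The product is `COc1ccccc1[C@@H:7]1[C@H:4](C)[C:3](=O)[O:5]1`. New in it is a four-membered ring of C7, C4, C3 and O5, in that sequence around the ring. C3 now bears O5 and its carbonyl oxygen, C4 bears the methyl group and its hydrogen, and C7 bears the methoxy-substituted benzene ring and its hydrogen. C4 and C7 are drawn as stereocentres, and neither was one in the reactants.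

In this class two molecules meet at the saddle point; level, geometries and harmonic frequencies: B3LYP-D3(BJ)/def2-SVP; ideal gases, 298.15 K, 1 atm each; barriers count from the separated molecules.

From electronic to Gibbs free energy a barrier adds three changes: zero-point energy, thermal enthalpy, and entropy times minus the temperature.

A correction of +13.7 kcal/mol leads from 16.9 kcal/mol in electronic energy to 30.6 kcal/mol in free energy.

The entropy term alone comes to +13.1 kcal/mol: at the saddle point two molecules move as one unit, and free motion has turned into vibration.

In the 380 reactions counted for this class the median correction is +14.2 kcal/mol, four in five from +13.6 kcal/mol to +15.1 kcal/mol; here it lies inside that range.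

Among these reactions a correction of +14.2 kcal/mol brought the electronic barrier to the one in free energy, within a margin of 0.9 kcal/mol, in at least four cases in five.

Here: 16.9 kcal/mol plus 14.2 kcal/mol makes 31.1 kcal/mol, against 30.6 kcal/mol computed: 0.5 kcal/mol apart, inside the margin.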